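Bonds to account for in `CC[n:7]1[n:8][c:9](-c2ccc(C(C)=O)cc2)[o:4][c:6]1=O>>CC[N-:7][N+:8]#[C:9]c1ccc(C(C)=O)cc1.O=[C:6]=[O:4]`: C9-O4 and N7-C6 break, and no pair of atoms that starts unbonded ends up bonded.

As drawn, from left to right, this step is a loss of carbon dioxide from a 1,3,4-oxadiazol-2(3H)-one to a nitrile imine.

The reactant, `CC[n:7]1[n:8][c:9](-c2ccc(C(C)=O)cc2)[o:4][c:6]1=O`, is a single neutral molecule built on a five-membered ring. Going round that ring, the atoms are N7, N8, C9, O4 and C6, and the bond from C6 back to N7 closes it. C6 is the ring's carbonyl carbon: it bears an exocyclic oxygen through a double bond, and its ring neighbours are O4 and N7. O4 is the ring oxygen, bridging C6 and C9. N7 carries an ethyl group and is joined to N8, which has no substituent. C9 carries the aryl group, a benzene ring with an acetyl group para to the point of attachment.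

Cutting C9-O4 and N7-C6 opens the ring at two places and separates it into two fragments. One holds C6, O4 and the exocyclic oxygen; the other is the chain N7, N8, C9 with its ethyl and aryl groups. The first fragment is `O=[C:6]=[O:4]`. C6-O4 rises to a double bond, and C6 now bears two double-bonded oxygens. The second fragment is `CC[N-:7][N+:8]#[C:9]c1ccc(C(C)=O)cc1`. C9-N8 is a triple bond there, and C9 bears just N8 and the aryl group. N8 carries a formal positive charge, and N7, with its ethyl group, carries a formal negative charge.

The two barriers told here count from the reactant at its lowest located minimum; in this class one molecule passes through the saddle point; all at B3LYP-D3(BJ)/def2-SVP, geometries and harmonic frequencies too, as an ideal gas at 298.15 K and 1 atm. Three terms lead from the electronic barrier to the free energy of activation: zero-point energy, thermal enthalpy, and minus the temperature times the entropy, each as a change. This step's barrier goes from 54.7 kcal/mol in electronic energy to 50.2 kcal/mol in free energy: by -4.5 kcal/mol. -2.0 kcal/mol is the entropy term by itself: translation and nearly all rotation of the single molecule carry through to the saddle point unchanged. In the 92 steps counted for this class the median correction is -5.0 kcal/mol, four in five from -5.7 kcal/mol to -4.2 kcal/mol; this step's correction lies inside that range. The rule to carry over: electronic barrier less 5.0 kcal/mol gives the barrier in free energy, within 0.8 kcal/mol for at least four in five counted steps. What the median correction gives here, 49.7 kcal/mol, misses the computed 50.2 kcal/mol by 0.5 kcal/mol: inside the margin.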